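In `CC(C)O[CH2:3][CH2:8][O:5][C:2](C)=[O:9]>>C[C:2]([OH:9])=[O:5].CC(C)O[CH:3]=[CH2:8]` one bond has to be made, H3-O9, and two have to be broken, H3-C3 and C8-O5. The step drawn here, read from left to right, is an ester pyrolysis (syn elimination of an acid from a carboxylic or carbonic ester).

The reactant `C[C:2](=[O:9])[O:5][CH2:8][CH2:3]OC(C)C` is an acetate ester whose alcohol part is a two-carbon chain capped by an isopropyl ether. C8 is the methylene carbon bonded to the ester oxygen O5, and O5 is bonded in turn to the carbonyl carbon C2. C2 carries a methyl group and the carbonyl oxygen O9. The ester group thus holds two oxygen atoms with different roles: O5 is single-bonded to both C2 and C8, and O9 is double-bonded to C2 alone. C3 is the neighbouring carbon of the chain; it bears two hydrogens, one of them H3, and the ether oxygen of the isopropoxy group. The isopropyl group stands outside the set of reacting atoms, as does the methyl group on C2. H3 and O9 are linked through the chain H3, C3, C8, O5, C2, O9, and at the saddle point these six atoms are the ring of the reacting atoms. In the same step C3-C8 rises to a double bond, O5-C2 rises to a double bond and C2-O9 drops to a single bond. All three species are neutral as drawn. The products are acetic acid `C[C:2](=[O:5])[OH:9]`, in which O9 bears the former H3 and O5 is now the carbonyl oxygen on C2, and isopropyl vinyl ether `[CH2:8]=[CH:3]OC(C)C`, in which C3 and C8 share the new double bond, C3 retains the isopropoxy group and one hydrogen, and C8 is a terminal methylene.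

Gas phase, electronic energies, barriers from the reactant at its lowest located minimum; the geometries come from B3LYP-D3(BJ)/def2-SVP. This step's barrier reads 50.6 kcal/mol at B3LYP/def2-SVP and 50.7 kcal/mol at B3LYP-D3(BJ)/def2-SVP, a move by +0.1 kcal/mol. Of its class 151 steps are computed alike: for them that move has a median of -0.2 kcal/mol, and eight of ten lie between -1.1 kcal/mol and +0.7 kcal/mol: this step lies inside that span. Between B3LYP/def2-SVP and B3LYP-D3(BJ)/def2-SVP the class's median move is small, -0.2 kcal/mol: on a next step of this class computed alike it is the allowance that counts: 0.9 kcal/mol around the barrier at B3LYP/def2-SVP with the median added, as in eight of ten or more of these steps. On this step itself 50.6 kcal/mol with the median added gives 50.4 kcal/mol, 0.3 kcal/mol from the 50.7 kcal/mol at B3LYP-D3(BJ)/def2-SVP: within that allowance; without the median added the miss is 0.1 kcal/mol; this step is itself among the 151 steps counted.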